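I start with the drawing: `COC(=O)[c:7]1[n:11][cH:10][cH:1][n:9][n:6]1.CC[C:8](C)=[CH2:2]>>CC[C@:8]1(C)[C@H:1]2[CH:10]=[N:11][C@:7](C(=O)OC)([N:6]=[N:9]2)[CH2:2]1`. C7 carries the ester group and stands between N6 and N11 in a six-membered ring. C1 carries a hydrogen and stands between N9 and C10. In the other molecule, C2 is a methylene end, and C8 carries a methyl group and an ethyl group.

The step drawn here, read from left to right, is a Diels-Alder reaction of an azine with an alkene.

Now I list the bonds. Two bonds form: C7-C2 and C1-C8. C2-C8 drops to a single bond. N6-N9 rises to a double bond, and so does N11-C10. C7 and C1 end up bridged by C2 and C8.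

I have one set of geometries. The saddle point and the minima on both sides were optimised at B3LYP-D3(BJ)/def2-SVP, in gas phase. Every other level is a single point on those geometries. So I have three questions. How high is the barrier? What separates the two sides? How far does each number differ from level to level?

I fix my terms: barriers are counted from the separated molecules; unless something else is named they are given in electronic energy, in the gas phase, at B3LYP-D3(BJ)/def2-SVP. My starting figure is a barrier in electronic energy above the separated molecules at B3LYP-D3(BJ)/def2-SVP in the gas phase that comes to 13.9 kcal/mol. The first single point gives a barrier in electronic energy above the separated molecules at B3LYP/6-31G(d)//B3LYP-D3(BJ)/def2-SVP in the gas phase that comes to 25.3 kcal/mol. Next come two levels with one functional and two basis sets. The first of them has a barrier in electronic energy above the separated molecules at M06-2X/6-311+G(d,p)//B3LYP-D3(BJ)/def2-SVP in the gas phase that comes to 14.9 kcal/mol. The second has a barrier in electronic energy above the separated molecules at M06-2X/def2-TZVP//B3LYP-D3(BJ)/def2-SVP in the gas phase that comes to 17.9 kcal/mol. Two names remain. One yields a barrier in electronic energy above the separated molecules at ωB97M-V/def2-TZVP//B3LYP-D3(BJ)/def2-SVP in the gas phase that comes to 17.7 kcal/mol. The other yields a barrier in electronic energy above the separated molecules at ωB97X-D/def2-SVP//B3LYP-D3(BJ)/def2-SVP in the gas phase that comes to 16.4 kcal/mol.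

Now the product side, in the same order. I begin with a -16.1 kcal/mol reaction energy in electronic energy between the separate, relaxed molecules of the two sides at B3LYP-D3(BJ)/def2-SVP in the gas phase. The next entry is a -5.6 kcal/mol reaction energy in electronic energy between the separate, relaxed molecules of the two sides at B3LYP/6-31G(d)//B3LYP-D3(BJ)/def2-SVP in the gas phase. The pair with one functional has a -21.2 kcal/mol reaction energy in electronic energy between the separate, relaxed molecules of the two sides at M06-2X/6-311+G(d,p)//B3LYP-D3(BJ)/def2-SVP in the gas phase, and then a -17.6 kcal/mol reaction energy in electronic energy between the separate, relaxed molecules of the two sides at M06-2X/def2-TZVP//B3LYP-D3(BJ)/def2-SVP in the gas phase. I write down a -21.3 kcal/mol reaction energy in electronic energy between the separate, relaxed molecules of the two sides at ωB97M-V/def2-TZVP//B3LYP-D3(BJ)/def2-SVP in the gas phase. I close this list with a -22.4 kcal/mol reaction energy in electronic energy between the separate, relaxed molecules of the two sides at ωB97X-D/def2-SVP//B3LYP-D3(BJ)/def2-SVP in the gas phase.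

Back to the barrier. How far does each single point stand from my starting figure? I keep the order.

Set against B3LYP-D3(BJ)/def2-SVP, B3LYP/6-31G(d)//B3LYP-D3(BJ)/def2-SVP raises the barrier, counted from the separated molecules, by 11.3 kcal/mol, both in electronic energy in the gas phase. On to the pair. Set against B3LYP-D3(BJ)/def2-SVP, M06-2X/6-311+G(d,p)//B3LYP-D3(BJ)/def2-SVP moves the barrier, counted from the separated molecules, by 1.0 kcal/mol, which counts as about the same, both in electronic energy in the gas phase. Set against B3LYP-D3(BJ)/def2-SVP, M06-2X/def2-TZVP//B3LYP-D3(BJ)/def2-SVP raises the barrier, counted from the separated molecules, by 4.0 kcal/mol, both in electronic energy in the gas phase. Two entries remain. Set against B3LYP-D3(BJ)/def2-SVP, ωB97M-V/def2-TZVP//B3LYP-D3(BJ)/def2-SVP raises the barrier, counted from the separated molecules, by 3.8 kcal/mol, both in electronic energy in the gas phase. Set against B3LYP-D3(BJ)/def2-SVP, ωB97X-D/def2-SVP//B3LYP-D3(BJ)/def2-SVP raises the barrier, counted from the separated molecules, by 2.4 kcal/mol, both in electronic energy in the gas phase.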